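Let us start with what the board shows. Both molecules are built on one six-membered ring of four carbons, one oxygen and one sulfur, and here is the reaction as drawn for the first member: `COC[C@@H:3]1[CH:1]=[CH:5][CH2:4][O:8][S@:7]1=O>>COC/[CH:3]=[CH:1]/[CH:5]=[CH2:4].O=[S:7]=[O:8]`. C3 is bound to S7 and carries a methoxymethyl group. C1 and C5 hold the ring's double bond, and C4 is a methylene joined to O8. S7 also carries an oxygen outside the ring. The second member, `O=[S@:7]1[O:8][CH2:4][CH:5]=[CH:1][C@@H:3]1c1ncco1`, is the same ring with an oxazol-2-yl group on C3.

What has to happen? Two bonds break, C3-S7 and C4-O8, and sulfur dioxide leaves. C1-C5 drops to a single bond, while C3-C1 and C5-C4 rise to double bonds. O8-S7 rises to a double bond as well. The one change we made therefore sits on C3, an atom that loses a bond.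

What could be said from the drawings alone? The forecaster reasoned that the methoxymethyl group would be a spectator on C3. It reasoned that this group would offer C3 no conjugation. The forecaster reasoned that the pi system of the oxazol-2-yl ring would overlap with the orbital freed at C3. That overlap should stabilise the transition state, and the conjugated product should ease the late part of the path. The forecaster concluded that the oxazol-2-yl member would have the lower barrier, and it guessed a gap between the two members as well.

Unless something else is named, an energy here is an electronic energy at ωB97M-V/def2-TZVP on geometries from B3LYP-D3(BJ)/def2-SVP in the gas phase, and a barrier is counted from the reactant at its lowest located minimum. Turning to the two members: the blind forecast that the oxazol-2-yl member would have the lower barrier holds: the barrier in electronic energy above the reactant at its lowest located minimum at ωB97M-V/def2-TZVP//B3LYP-D3(BJ)/def2-SVP in the gas phase for the oxazol-2-yl member, 23.6 kcal/mol, is lower than that for the methoxymethyl member, 25.9 kcal/mol. The blind forecast of 2.5 kcal/mol for the gap by which the oxazol-2-yl member would lie below the other, both barriers taken in electronic energy above the reactant at its lowest located minimum at ωB97M-V/def2-TZVP//B3LYP-D3(BJ)/def2-SVP in the gas phase, came out 0.2 kcal/mol too large, which counts as a hit. Set side by side in the calculation, the barrier in electronic energy above the reactant at its lowest located minimum at ωB97M-V/def2-TZVP//B3LYP-D3(BJ)/def2-SVP in the gas phase of the oxazol-2-yl member lies 2.3 kcal/mol below that of the methoxymethyl member.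

Now we go to the two saddle points and take the bonds one at a time. The charges are IAO charges and the bond orders are of Wiberg's kind, in the IAO basis, at B3LYP-D3(BJ)/def2-SVP. The group stands on C3. The bond to ask about next is C3-S7. The share of its change in bond order that C3-S7 has made at the transition state of the oxazol-2-yl member, 60%, is larger than that at the transition state of the methoxymethyl member, 52%. Then we walk round the ring to C4-O8. The share of its change in bond order that C4-O8 has made at the transition state of the oxazol-2-yl member, 48%, is smaller than that at the transition state of the methoxymethyl member, 55%. How do the two saddle points sit on the path as a whole? The transition state is central in both members.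

We stay at the transition states and look at the charges, beginning with the carbon that bears the group. The two members show -0.19 e on C3 at the transition state of the methoxymethyl member and -0.21 e on C3 at the transition state of the oxazol-2-yl member. Sulfur comes next: the charge on S7 at the transition state of the methoxymethyl member, 1.23 e, is more positive than that at the transition state of the oxazol-2-yl member, 1.20 e. For the oxygen that leaves with it, the charge on O8 at the transition state of the methoxymethyl member, -0.66 e, is more negative than that at the transition state of the oxazol-2-yl member, -0.63 e. Over at the methylene end, the charge on C4 at the transition state of the methoxymethyl member, -0.12 e, and that at the transition state of the oxazol-2-yl member, -0.11 e, are about the same.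

Where does each step end? We leave the saddle points for the separated products: the reaction energy in electronic energy between the separate, relaxed molecules of the two sides at ωB97M-V/def2-TZVP//B3LYP-D3(BJ)/def2-SVP in the gas phase for the methoxymethyl member, 8.7 kcal/mol, is higher than that for the oxazol-2-yl member, 2.8 kcal/mol. Finally, we look at the barriers once more: the barrier in electronic energy above the reactant at its lowest located minimum at B3LYP-D3(BJ)/def2-SVP in the gas phase for the oxazol-2-yl member, 15.6 kcal/mol, is lower than that for the methoxymethyl member, 20.7 kcal/mol.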